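Read as drawn, the pair starts from one diene and two aldehydes. The 4-bromophenyl member is `C[C:5]([CH:8]=[CH2:3])=[CH2:9].Brc1ccc(C[CH:6]=[O:4])cc1>>C[C:5]1=[CH:8][CH2:3][O:4][C@H:6](Cc2ccc(Br)cc2)[CH2:9]1`. In the diene `[CH2:3]=[CH:8][C:5](=[CH2:9])C`, C5 carries the methyl group and is double-bonded to the methylene end C9, while C8 carries a hydrogen and is double-bonded to the methylene end C3. The aldehyde carbon C6 bears a hydrogen, the oxygen O4 and a methylene group, and that methylene carries the aryl ring. Two bonds form, C9-C6 and C3-O4, and they close a ring of six atoms. In the product C5-C8 rises to a double bond, C9-C5 drops to a single bond, C8-C3 drops to a single bond and C6-O4 drops to a single bond.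

The second member keeps the diene and takes the aldehyde `[O:4]=[CH:6]Cc1c(F)c(F)c(F)c(F)c1F`. The one change is the ring: pentafluorophenyl stands in place of 4-bromophenyl. The ring sits one carbon removed from C6, on the methylene, and none of its atoms gains or loses a bond.

From these structures the forecaster reasoned that the pentafluorophenyl ring would withdraw electrons strongly through the sigma framework. Acting through the methylene, it should lower the energy of the carbonyl's empty orbital and make the aldehyde a better acceptor toward the electron-rich isoprene. The 4-bromophenyl ring was expected to stay close to a plain phenyl ring, with bromine withdrawing only mildly. The intervening methylene was expected to attenuate the effect. The forecaster concluded that the pentafluorophenyl member would have the lower barrier, and it guessed a size for the gap.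

Energies are given in electronic energy at ωB97M-V/def2-TZVP//B3LYP-D3(BJ)/def2-SVP in the gas phase and a barrier is counted from the separated molecules, unless something else is named. On the direction of the effect, the blind forecast that the pentafluorophenyl member would have the lower barrier does not hold: the barrier in electronic energy above the separated molecules at ωB97M-V/def2-TZVP//B3LYP-D3(BJ)/def2-SVP in the gas phase for the pentafluorophenyl member, 25.8 kcal/mol, is higher than that for the 4-bromophenyl member, 23.6 kcal/mol. The size of the gap is a separate question: the blind forecast of 1.5 kcal/mol for the gap by which the pentafluorophenyl member would lie below the other, both barriers taken in electronic energy above the separated molecules at ωB97M-V/def2-TZVP//B3LYP-D3(BJ)/def2-SVP in the gas phase, came out 3.7 kcal/mol too large. For the exchange of one ring for the other, the barrier in electronic energy above the separated molecules at ωB97M-V/def2-TZVP//B3LYP-D3(BJ)/def2-SVP in the gas phase of the pentafluorophenyl member lies 2.2 kcal/mol above that of the 4-bromophenyl member.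

The transition states come next. The ring hangs from C6 through its methylene, and C6 is one end of the new bond C9-C6. That bond is the one to take up at once. C9-C6 at the transition state of the pentafluorophenyl member, 2.06 Å, is longer than that bond at the transition state of the 4-bromophenyl member, 2.02 Å. The other new bond, C3-O4, closes at the carbonyl oxygen. For the measures of progress that come next, by bond order is meant the Wiberg bond order in the IAO basis, at B3LYP-D3(BJ)/def2-SVP. The two members are about the same in the C3-O4 distance, the mean share of their change in bond order that the two forming bonds have made and the synchronicity, all at the transition state. Turning to the two new bonds of a single saddle point, at the transition state of the 4-bromophenyl member, C9-C6 is further along than C3-O4.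

At the end of the step, in the calculation, the reaction energy in electronic energy between the separate, relaxed molecules of the two sides at ωB97M-V/def2-TZVP//B3LYP-D3(BJ)/def2-SVP in the gas phase for the pentafluorophenyl member, -28.2 kcal/mol, is higher than that for the 4-bromophenyl member, -29.5 kcal/mol. A final comparison returns to the barriers: the barrier in electronic energy above the separated molecules at B3LYP-D3(BJ)/def2-SVP in the gas phase for the pentafluorophenyl member, 20.2 kcal/mol, is higher than that for the 4-bromophenyl member, 17.6 kcal/mol.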